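Which bonds change in `C[Si:8](C)(C)[N:1](c1ccoc1)[CH:3]=[O:4]>>C[Si:8](C)(C)[O:4]/[CH:3]=[N:1]/c1ccoc1`, and what does the barrier of this step come to in two kinds of calculation, set beside the other steps of its class? Si8-O4 forms. Si8-N1 breaks. As drawn, from left to right, this step is a 1,3-shift of a silyl group from nitrogen to oxygen. The reactant is a formamide: N1 carries the trimethylsilyl group through Si8, a furan ring bonded through a carbon that is not adjacent to the ring oxygen, and the formyl carbon C3. C3 bears one hydrogen and is double-bonded to O4, and Si8 bears three methyl groups besides N1. The two ends of the shift lie on the three-atom chain N1, C3, O4, with C3 in the middle. The product is a silyl imidate. N1-C3 rises to a double bond and C3-O4 drops to a single bond. O4 now bears Si8 and C3, and N1 bears C3 and the furan ring. As drawn, O4 and the furan ring stand trans across the new double bond. Both barriers are electronic energies in the gas phase, counted from the reactant at its lowest located minimum, on geometries from B3LYP-D3(BJ)/def2-SVP. Between B3LYP-D3(BJ)/def2-SVP and B3LYP-D3(BJ)/def2-TZVP this step's barrier moves by -0.1 kcal/mol: from 20.6 kcal/mol to 20.5 kcal/mol. In its class, 185 steps computed alike, the same change comes to -0.5 kcal/mol in the median and to between -0.9 kcal/mol and -0.2 kcal/mol in eight of ten: this step lies over the upper end of that span. Add the class's median to a barrier at B3LYP-D3(BJ)/def2-SVP: in eight of ten or more of these steps the sum lay within 0.4 kcal/mol of the barrier at B3LYP-D3(BJ)/def2-TZVP; on a next step of the class allow for as much. This step's own barriers, 20.6 kcal/mol at B3LYP-D3(BJ)/def2-SVP and 20.5 kcal/mol at B3LYP-D3(BJ)/def2-TZVP, differ by 0.1 kcal/mol; once the median is added the distance is 0.4 kcal/mol (the sum: 20.1 kcal/mol): within the allowance; for this one step adding the median widens the miss; the allowance is the longer of the span's two sides from the median, so a step beyond the end nearer the median can still lie within the allowance. This step is itself among the 185 steps counted.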